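In the hydrogen member, `C/[C:1](=[CH:4]\N)[C:2](=[O:8])O`, C1 carries a methyl group and a carboxylic acid group, and its double bond runs to C4, which bears an amino group and a hydrogen. The methyl member, `C/[C:4](N)=[C:1](/C)[C:2](=[O:8])O`, has a methyl group on C4 in place of that hydrogen. Ring closure joins the carbonyl oxygen O8 to C4. C4-O8 forms, C1-C4 drops to a single bond, C2-C1 rises to a double bond, and C2-O8 drops to a single bond. The product of the hydrogen member, `C[C:1]1=[C:2](O)[O:8][C@H:4]1N`, holds a four-membered ring of C1, C2, O8 and C4, and the product of the methyl member is `CC1=C(O)OC1(C)N`. The one change sits on an atom that gains a bond.

The forecaster reasoned that a methyl group on C4 would stabilise the alkene of the reactant and that this gain would be given up toward the transition state. The forecaster argued that methyl would act as a mild donor at C4 and would make that carbon a poorer acceptor for the incoming oxygen. The forecaster judged that the largest penalty would come at C4 itself, where a quaternary carbon would form inside a small ring with the methyl group forced toward the methyl group on C1 and the amino group. A compressed angle at C4 might help the ring close, but the forecaster expected that help to be outweighed. The forecaster concluded that the hydrogen member would have the lower barrier, and it guessed the size of the gap to the methyl member.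

Energies are given in electronic energy at ωB97M-V/def2-TZVP//B3LYP-D3(BJ)/def2-SVP in the gas phase, unless something else is named, and a barrier is counted from the minimum at the reactant end of the path. The blind forecast that the hydrogen member would have the lower barrier does not hold: the barrier in electronic energy above the minimum at the reactant end of the path at ωB97M-V/def2-TZVP//B3LYP-D3(BJ)/def2-SVP in the gas phase for the hydrogen member, 44.8 kcal/mol, is higher than that for the methyl member, 41.8 kcal/mol. As to the size of the gap, the blind forecast of 2.0 kcal/mol for the gap by which the hydrogen member would lie below the other, both barriers taken in electronic energy above the minimum at the reactant end of the path at ωB97M-V/def2-TZVP//B3LYP-D3(BJ)/def2-SVP in the gas phase, came out 5.0 kcal/mol too large. Set member against member, the barrier in electronic energy above the minimum at the reactant end of the path at ωB97M-V/def2-TZVP//B3LYP-D3(BJ)/def2-SVP in the gas phase of the methyl member lies 3.0 kcal/mol below that of the hydrogen member.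

At each transition state the bond to ask about is C4-O8, the new bond on the carbon that carries the varied group. Bond orders are Wiberg bond orders in the IAO basis, at B3LYP-D3(BJ)/def2-SVP. The two members are about the same in the C4-O8 distance and the share of its change in bond order that C4-O8 has made, all at the transition state. At the other end of the path stand the two products, and the reaction energy in electronic energy between the minima at the two ends of the path at ωB97M-V/def2-TZVP//B3LYP-D3(BJ)/def2-SVP in the gas phase for the hydrogen member, 41.0 kcal/mol, is higher than that for the methyl member, 38.2 kcal/mol.

The last comparison repeats the two barriers with the method that gave the geometries. The hydrogen member has a barrier for the hydrogen member of 46.9 kcal/mol in electronic energy above the minimum at the reactant end of the path at B3LYP-D3(BJ)/def2-SVP in the gas phase. The methyl member has a barrier for the methyl member of 44.2 kcal/mol in electronic energy above the minimum at the reactant end of the path at B3LYP-D3(BJ)/def2-SVP in the gas phase.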